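`CC(=O)[N-:8][N+:6](C)=[CH2:1].c1cc([C:7]#[CH:2])co1`

Notes to self on one azomethine imine step, structures before anything else. In the azomethine imine, N8 carries the acetyl group and the formal negative charge. Its neighbour N6 carries a methyl group and the formal positive charge, and N6 is double-bonded to C1, a methylene end with two hydrogens. In the alkyne, the triple bond runs between C7 and C2: C7 carries the furan ring, and C2 is the terminal carbon with one hydrogen. So the acetyl group sits right on one reacting atom, the furan ring right on another, and a methyl group on the atom next to C1.

The step as drawn: `CC(=O)[N-:8][N+:6](C)=[CH2:1].c1cc([C:7]#[CH:2])co1>>CC(=O)[N:8]1[N:6](C)[CH2:1][CH:2]=[C:7]1c1ccoc1`.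

The step drawn here, read from left to right, is a 1,3-dipolar cycloaddition of an azomethine imine to an alkyne.

Reading the two sides against each other, two bonds form: C1-C2 and N8-C7. In the drawn product C1-N6 drops to a single bond, and C2-C7 is drawn as a double bond in place of the triple bond. The product holds a five-membered ring. The methyl group stays on N6, the acetyl group stays on N8, and the furan ring stays on C7, so C7 ends up with N8, C2 and the furan ring as its three neighbours. The drawn product carries no formal charges.

Two conventions for these notes. Bond orders are Wiberg bond orders in the IAO basis and charges are IAO charges. The setting, unless another is named: electronic energy, B3LYP-D3(BJ)/def2-SVP, the gas phase, with a barrier measured from the complex of the two partners.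

The distances to watch are C1-C2 and N8-C7. The point at 3% of the stretch of the path in which the bonds change has an electronic energy at B3LYP-D3(BJ)/def2-SVP in the gas phase of 7.2 kcal/mol above the complex of the two partners, with 2.62 Å for C1-C2 (bond order 0.07), 2.76 Å for N8-C7 (0.04).

How high is the transition state? The climb comes out as an 11.5 kcal/mol barrier at B3LYP-D3(BJ)/def2-SVP in the gas phase, in electronic energy, above the complex of the two partners. Beside it stands a 15.7 kcal/mol barrier at ωB97M-V/def2-TZVP//B3LYP-D3(BJ)/def2-SVP in the gas phase, in electronic energy, above the complex of the two partners.

Where on the way does the transition state lie? Early or late is judged here by the bond orders: on average the two forming bonds have come 24% of their way at the transition state (early under 40%, late over 60%), which makes it early; the place on the way, in per cent of the stretch, is a second measure.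

Which of C1-C2 and N8-C7 has come further there? At the transition state, C1-C2 is further along than N8-C7.

Do the two bonds change together or one after the other? Along the path N8-C7 lags behind C1-C2.

At what point of the stretch has each bond made its change? C1-C2 has made half of its change by 34% of the stretch of the path in which the bonds change, and N8-C7 has made half of its change by 68% of that stretch. Along the path the bonds change in one stage.

Now C1 and C2 again, and N8 and C7. The point at 52% of the stretch of the path in which the bonds change has an electronic energy at B3LYP-D3(BJ)/def2-SVP in the gas phase of 0.5 kcal/mol below the complex of the two partners, with 1.65 Å for C1-C2 (bond order 0.84), 2.37 Å for N8-C7 (0.35).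

The path goes on beyond the point at 52% of that stretch: the energy there is still 53.6 kcal/mol above the minimum at the product end of the path. The calculation gives a -54.1 kcal/mol reaction energy at B3LYP-D3(BJ)/def2-SVP in the gas phase, in electronic energy, between the minima at the two ends of the path.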